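A student asks: when `C=C=O` meets `C#C[Si](C)(C)C`, which carbon of the triple bond ends up on the carbonyl carbon?

Let us begin with the drawings, one molecule at a time. In `O=[C:1]=[CH2:8]`, C1 carries the oxygen and is double-bonded to C8, a methylene end. In `C[Si](C)(C)[C:9]#[CH:5]`, C9 carries the trimethylsilyl group and C5 carries a single hydrogen, and the two are joined by the triple bond. Nothing else sits near the reacting atoms. The product on either route is a ring of four atoms, with one carbon-carbon double bond and one carbonyl group.

That leaves a fork with two branches. One branch is `O=[C:1]=[CH2:8].C[Si](C)(C)[C:9]#[CH:5]>>C[Si](C)(C)[C:9]1=[CH:5][C:1](=O)[CH2:8]1`. Here C8-C9 forms and C1-C5 forms, and the unsubstituted carbon C5 ends up on the carbonyl carbon. The other branch is `O=[C:1]=[CH2:8].C[Si](C)(C)[C:9]#[CH:5]>>C[Si](C)(C)[C:9]1=[CH:5][CH2:8][C:1]1=O`. Here C8-C5 forms and C1-C9 forms, and C9 with its silyl group ends up on the carbonyl carbon. On both branches C8-C1 drops to a single bond, and the triple bond between C5 and C9 becomes a double bond.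

Looking only at the structures, the forecaster reasoned that C1 would be the electrophilic site and that the alkyne would be the nucleophile. It reasoned that positive charge would develop on the alkyne carbon left unbonded to C1. The forecaster expected silicon to stabilize such charge one position away at C5, and it expected little help at C9 beside silicon. The forecaster thought that C9 would be the carbon richer in electron density. The forecaster expected that the substituted carbon to carbonyl carbon path would have the lower barrier. The forecaster guessed a definite gap between the two barriers in its favour.

Now the energies: what follows is electronic energy at ωB97M-V/def2-TZVP on geometries from B3LYP-D3(BJ)/def2-SVP in the gas phase wherever nothing else is named, with each barrier counted from the separated molecules. The blind forecast that the substituted carbon to carbonyl carbon path would have the lower barrier does not hold: the barrier in electronic energy above the separated molecules at ωB97M-V/def2-TZVP//B3LYP-D3(BJ)/def2-SVP in the gas phase on the substituted carbon to carbonyl carbon path, 29.9 kcal/mol, is higher than that on the unsubstituted carbon to carbonyl carbon path, 28.1 kcal/mol. On the size of the gap, the blind forecast of 3.0 kcal/mol for the gap by which the substituted carbon to carbonyl carbon path would lie below the other, both barriers taken in electronic energy above the separated molecules at ωB97M-V/def2-TZVP//B3LYP-D3(BJ)/def2-SVP in the gas phase, came out 4.8 kcal/mol too large.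

So here is where the two branches stand. The unsubstituted carbon to carbonyl carbon path is favoured over the substituted carbon to carbonyl carbon path, of the paths computed. Set side by side, the barrier in electronic energy above the separated molecules at ωB97M-V/def2-TZVP//B3LYP-D3(BJ)/def2-SVP in the gas phase of the unsubstituted carbon to carbonyl carbon path lies 1.8 kcal/mol below that of the substituted carbon to carbonyl carbon path.

Next, what do the two transition states look like? Bond orders are Wiberg bond orders in the IAO basis and charges are IAO charges, at B3LYP-D3(BJ)/def2-SVP. The transition state is central in both paths. The saddle point with C5 going to C1 shows lengths of 2.58 Å for C8-C9 and 1.66 Å for C1-C5 at the transition state of the unsubstituted carbon to carbonyl carbon path. At the transition state of the unsubstituted carbon to carbonyl carbon path, C8-C9 is less advanced than C1-C5. The saddle point with C9 going to C1 shows lengths of 2.41 Å for C8-C5 and 1.70 Å for C1-C9 at the transition state of the substituted carbon to carbonyl carbon path. At the transition state of the substituted carbon to carbonyl carbon path, C1-C9 is further along than C8-C5.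

Charges come next, and the ketene carbons can be dealt with at once: the two paths are about the same in the charge on C8 and the charge on C1, all at the transition state. The alkyne carbons are where the two paths differ. The substituted carbon to carbonyl carbon path has C9 with a charge of -0.29 e at the transition state of the substituted carbon to carbonyl carbon path and C5 with a charge of -0.07 e. The unsubstituted carbon to carbonyl carbon path has C9 with a charge of -0.19 e at the transition state of the unsubstituted carbon to carbonyl carbon path and C5 with a charge of -0.16 e.

What about the products themselves? For these two rings, the reaction energy in electronic energy between the separate, relaxed molecules of the two sides at ωB97M-V/def2-TZVP//B3LYP-D3(BJ)/def2-SVP in the gas phase on the substituted carbon to carbonyl carbon path, -31.4 kcal/mol, is lower than that on the unsubstituted carbon to carbonyl carbon path, -30.3 kcal/mol.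

One last comparison uses the level that supplied the geometries: the barrier in electronic energy above the separated molecules at B3LYP-D3(BJ)/def2-SVP in the gas phase on the substituted carbon to carbonyl carbon path, 23.5 kcal/mol, is higher than that on the unsubstituted carbon to carbonyl carbon path, 20.3 kcal/mol.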